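In `C[N:4]=[N+:6]=[N-:3].C1COC([C:8]#[N:7])O1>>C[n:4]1[n:6][n:3][n:7][c:8]1C1OCCO1` the bonds to be made are N4-C8 and N3-N7. No bond is drawn as breaking: N4-N6, N6-N3 and C8-N7 are drawn as multiple bonds on the left and stand in the new ring on the right. The step drawn here, read from left to right, is a 1,3-dipolar cycloaddition of an organic azide to a cyano group.

Which atoms carry what? Partner A is `C[N:4]=[N+:6]=[N-:3]`, which bears N3, N4 and N6, and partner B is `[N:7]#[C:8]C1OCCO1`, which bears N7 and C8. A methyl group sits on N4, N6 bears the formal plus charge, and N3, the end of the chain, bears the formal minus charge and no group. In partner B, C8 is bonded to the ring carbon that stands between the two oxygens, and N7 is the end of the cyano group.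

Does the path stop at an intermediate on its way to the new ring? The path has a single stage.

What does the saddle point look like? There the reacting atoms form a ring of five atoms, with 1.90 Å for N4-C8 and 2.16 Å for N3-N7 at the transition state, and the optimised structure has a single imaginary frequency of 438i cm-1. At the other end of the path, the ring has N4-C8 at 1.35 Å at the product end of the path and N3-N7 at 1.35 Å.

How far have the bonds come on the way between those two structures? By bond order is meant the Wiberg bond order in the IAO basis, by charge the IAO charge, at B3LYP-D3(BJ)/def2-SVP. The saddle point carries an N4-C8 bond order of 0.42 at the transition state and an N3-N7 bond order of 0.33. Among the bonds drawn as multiple, it holds an N4-N6 bond order of 1.39, an N6-N3 bond order of 2.15 and a C8-N7 bond order of 2.47. N4-C8 has covered 33% of the way to its product bond order, and N3-N7 has covered 25% of the way to its product bond order. On average the two forming bonds stand at 29% of their change in bond order, and the transition state is early.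

Which partner gives up electrons on the way there? Partner A has given up 0.10 e of charge at the transition state, and partner B has taken up 0.10 e of charge at the transition state. Atom by atom, partner A holds N4 with a charge of -0.30 e at the reactant end of the path and N4 with a charge of -0.18 e at the transition state. Partner B holds N7 with a charge of -0.22 e at the reactant end of the path and N7 with a charge of -0.28 e at the transition state.

How high is the climb, then, and where does the step end? Energies are given in electronic energy at ωB97M-V/def2-TZVP//B3LYP-D3(BJ)/def2-SVP in the gas phase and a barrier is counted from the complex of the two partners, unless something else is named. The calculation places the saddle point at a barrier of 26.6 kcal/mol at ωB97M-V/def2-TZVP//B3LYP-D3(BJ)/def2-SVP in the gas phase, in electronic energy, above the complex of the two partners. The new ring closes the step with a -32.0 kcal/mol reaction energy at ωB97M-V/def2-TZVP//B3LYP-D3(BJ)/def2-SVP in the gas phase, in electronic energy, between the minima at the two ends of the path.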